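What does swapping the acetyl group on a diazo carbon for a methoxycarbonyl group do to its cycloaddition with an alkyne?

Begin with what the drawing gives you, before any energy. The acetyl member is `CC(=O)[CH:9]=[N+:3]=[N-:4].CC(C)(C)C[C:7]#[CH:2]>>CC(=O)[C@H:9]1[N:3]=[N:4][CH:2]=[C:7]1CC(C)(C)C`. On the left, C9 carries a hydrogen and the acetyl group, and it is doubly bonded to N3, which bears the positive formal charge; N4 at the end of the chain bears the negative one. In the alkyne, C2 carries a hydrogen and C7 carries a methylene group with a tert-butyl group on it. Two bonds form, C9-C7 and N4-C2, and a ring of five atoms closes: C9, N3, N4, C2, C7. C9-N3 drops to a single bond, and C2-C7 drops from a triple to a double bond. In the product, C9 keeps its hydrogen and its acetyl group.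

The methoxycarbonyl member starts from `COC(=O)[CH:9]=[N+:3]=[N-:4]` and meets the same alkyne. Now look at where the change sits. It is in the group on C9, an atom that gains a bond: the carbonyl carbon attached to C9 bears a methyl group in one member and a methoxy group in the other.

The forecaster reasoned that the barrier would depend mostly on how nucleophilic C9 would remain after the carbonyl had pulled electron density from it. The forecaster argued that a ketone would be the stronger acceptor because the methoxy oxygen would donate lone-pair density back into its carbonyl. It expected C9 to keep slightly more electron density in the methoxycarbonyl member, and it expected that member to have the lower barrier. It also judged how wide the gap between the two barriers would be.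

The setting, unless another is named: electronic energy, ωB97M-V/def2-TZVP//B3LYP-D3(BJ)/def2-SVP, the gas phase, with a barrier measured from the separated molecules. The blind forecast that the methoxycarbonyl member would have the lower barrier does not hold: the barrier in electronic energy above the separated molecules at ωB97M-V/def2-TZVP//B3LYP-D3(BJ)/def2-SVP in the gas phase for the methoxycarbonyl member, 19.8 kcal/mol, is higher than that for the acetyl member, 18.7 kcal/mol. For the gap itself, the blind forecast of 1.2 kcal/mol for the gap by which the methoxycarbonyl member would lie below the other, both barriers taken in electronic energy above the separated molecules at ωB97M-V/def2-TZVP//B3LYP-D3(BJ)/def2-SVP in the gas phase, came out 2.3 kcal/mol too large. From the acetyl member to the methoxycarbonyl member, the barrier in electronic energy above the separated molecules at ωB97M-V/def2-TZVP//B3LYP-D3(BJ)/def2-SVP in the gas phase of the methoxycarbonyl member lies 1.1 kcal/mol above that of the acetyl member.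

Now take each member's transition state in turn. Charges are IAO charges and bond orders are Wiberg bond orders in the IAO basis, at B3LYP-D3(BJ)/def2-SVP. The group that was changed stands on C9. The bonds to ask about are C9-C7, which starts at that atom, and N4-C2 at the other end of the chain. At the transition state of the acetyl member, N4-C2 and C9-C7 are about equally far along, and C9-C7 and N4-C2 are about equally far along at the transition state of the methoxycarbonyl member. As for the position on the path, the transition state is early in both members. Across the pair, the two members are about the same in the share of its change in bond order that C9-C7 has made, the share of its change in bond order that N4-C2 has made, the charge on C9, the charge on N4, the charge on C7 and the charge on C2, all at the transition state.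

Next, look at where the step ends. The reaction energy in electronic energy between the separate, relaxed molecules of the two sides at ωB97M-V/def2-TZVP//B3LYP-D3(BJ)/def2-SVP in the gas phase for the acetyl member, -48.5 kcal/mol, is lower than that for the methoxycarbonyl member, -47.1 kcal/mol.

One last comparison takes up the two barriers once more. The barrier in electronic energy above the separated molecules at B3LYP-D3(BJ)/def2-SVP in the gas phase for the acetyl member, 14.0 kcal/mol, and that for the methoxycarbonyl member, 14.9 kcal/mol, are about the same.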